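`COC(=O)[C:4]1=[CH:7][C@H:3]2C[C@@H](C3CC3)[C@@H:1]1[O:6][C:2]2=O`

A methyl ester group sits on C4 and a cyclopropyl group on the ring carbon next to C1 in the reaction `COC(=O)[C:4]1=[CH:7][C@H:3]2C[C@@H](C3CC3)[C@@H:1]1[O:6][C:2]2=O>>COC(=O)[C:4]1=[CH:1][C@H](C2CC2)C[CH:3]=[CH:7]1.O=[C:2]=[O:6]`. As drawn, from left to right, this step is a retro-Diels-Alder loss of carbon dioxide from the bicyclic adduct of a 2-pyrone and an alkene. The reactant has two bridgehead carbons, C1 and C3, each bearing one hydrogen, and three bridges of two atoms each join them. In the first bridge, C4 and C7 are joined by a double bond, with the ester group on C4 and a hydrogen on C7. The second bridge consists of a methylene carbon bonded to C3 and the carbon bearing the cyclopropyl group, which is bonded to C1. The third bridge is a lactone unit: O6 is bonded to C1, and C2, which carries the carbonyl oxygen, is bonded to O6 and C3. The two carbon bridges and the bridgeheads make up a six-membered carbocycle. Two bonds break, C3-C2 and C1-O6, and O6-C2 rises to a double bond in carbon dioxide, `O=C=O`. In the carbocycle, C7-C4 drops to a single bond, C3-C7 rises to a double bond and C4-C1 rises to a double bond. The product `COC(=O)[C:4]1=[CH:1][C@H](C2CC2)C[CH:3]=[CH:7]1` is a cyclohexadiene. Its diene runs from C1 through C4 and C7 to C3, and C1 and C3, its ends, each bear one hydrogen. Electronic energies in the gas phase, barriers from the reactant at its lowest located minimum; both levels on geometries from B3LYP-D3(BJ)/def2-SVP. This step's barrier reads 32.2 kcal/mol at B3LYP-D3(BJ)/def2-SVP and 29.6 kcal/mol at B3LYP-D3(BJ)/def2-TZVP, a move by -2.6 kcal/mol. In its class, 244 steps computed alike, the same change comes to -2.4 kcal/mol in the median and to between -3.0 kcal/mol and -1.9 kcal/mol in eight of ten: this step lies inside that span. Take the barrier at B3LYP-D3(BJ)/def2-SVP of a next step computed alike and add the median of its class; the barrier at B3LYP-D3(BJ)/def2-TZVP should lie within 0.6 kcal/mol of that: it held in eight of ten or more of these steps. With nothing added this step's barrier at B3LYP-D3(BJ)/def2-SVP lies 2.6 kcal/mol from the one at B3LYP-D3(BJ)/def2-TZVP; the class's median brings it to 29.8 kcal/mol, which is 0.2 kcal/mol off: within the allowance. This step is one of the 244 steps counted. B3LYP-D3(BJ)/def2-TZVP puts this step's barrier too low: on the same geometries ωB97M-V/def2-TZVP gives 38.7 kcal/mol.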